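What the drawing can vouch for comes first, and nothing else until it has been read through: `FC(F)[C:7]#[N+:3][S-:2].CO[C:9]1=[CH:4]CCCC1=O>>CO[C@@:9]12C(=O)CCC[C@@H:4]1[C:7](C(F)F)=[N:3][S:2]2`. In the left-hand reactant, C7 carries the difluoromethyl group and is drawn with a triple bond to N3. N3 has a formal positive charge, and the terminal S2 has a formal negative one. In the other reactant, C4 and C9 are the two ends of a ring double bond. C9 carries the methoxy group and stands next to the ketone carbon. C4 carries one hydrogen and stands next to a ring methylene. The ring of this reactant has six members. The two ends of the double bond are plainly unalike, and the drawing settles which end meets which: C7 ends up on C4, and S2 ends up on C9. Two bonds form, C7-C4 and S2-C9. C4-C9 drops to a single bond. C7-N3, triple as drawn on the left, is double as drawn on the right. The product holds a new five-membered ring, with sulfur bonded to nitrogen, fused to the six-membered ring.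

The step drawn here, read from left to right, is a 1,3-dipolar cycloaddition of a nitrile sulfide to an alkene.

A sceptic still lacks what no drawing can supply. How high is the barrier? Where on the path does the transition state lie? Do C7-C4 and S2-C9 change together, or one after the other?

An energy means little until its terms are stated. For all that comes, the level is B3LYP-D3(BJ)/def2-SVP in the gas phase and the energies are given in electronic energy, unless something else is named; a barrier is counted from the complex of the two partners. A bond order needs the same care: the charges are IAO charges and the bond orders are of Wiberg's kind, in the IAO basis.

Height is the plainest thing to ask for. The calculation gives a barrier of 2.2 kcal/mol in electronic energy above the complex of the two partners at B3LYP-D3(BJ)/def2-SVP in the gas phase. Beside it stands a barrier of 5.8 kcal/mol in electronic energy above the complex of the two partners at ωB97M-V/def2-TZVP//B3LYP-D3(BJ)/def2-SVP in the gas phase.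

Where, then, is the saddle point? The transition state lies at 12% of the stretch of the path in which the bonds change. The things to inspect in the molecule at that place are the two new contacts, C7-C4 and S2-C9. At 12% of the stretch of the path in which the bonds change the electronic energy at B3LYP-D3(BJ)/def2-SVP in the gas phase is 2.2 kcal/mol above the complex of the two partners, with C7-C4 at 2.34 Å (bond order 0.20), S2-C9 at 3.25 Å (0.08). How far have the bond changes come there? Judged by how far the bond changes have come, the transition state is early.

One point on a path is a single witness, and the question of sequence needs the whole stretch. Which of the two new bonds moves in advance of the other, if either does? Along the path C7-C4 changes before S2-C9. The calculation locates each bond's midway mark as well: C7-C4 reaches half of its change at 27% of the stretch of the path in which the bonds change, and S2-C9 reaches half of its change at 66% of that stretch. Is there a resting place between those two marks, an intermediate that a careful chemist has to account for? The path has a single stage.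

What remains to be checked is the far part of the stretch. How do the distances C7-C4 and S2-C9 stand there, and what is the energy? At 98% of the stretch of the path in which the bonds change the electronic energy at B3LYP-D3(BJ)/def2-SVP in the gas phase is 36.8 kcal/mol below the complex of the two partners, with C7-C4 at 1.52 Å (bond order 0.97), S2-C9 at 2.07 Å (0.76). The point at 98% of that stretch is not the path's end: its energy stands 2.8 kcal/mol above the minimum at the product end of the path. The calculation finds a reaction energy in electronic energy between the minima at the two ends of the path at B3LYP-D3(BJ)/def2-SVP in the gas phase that comes to -39.6 kcal/mol. B3LYP-D3(BJ)/def2-SVP puts this step's reaction energy too high: on the same geometries ωB97M-V/def2-TZVP gives -51.4 kcal/mol.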